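Notes to self on the splitting of `OC[C@H]1CCO1`, labelled `OC[C@@H:1]1[O:6][CH2:8][CH2:9]1`. Start with what sits where. The molecule is a four-membered cyclic ether made of C1, O6, C8 and C9. C1 is the only substituted ring carbon: it carries the hydroxymethyl group and a hydrogen, and it is bonded to the ring oxygen O6 on one side and to C9 on the other. C8 and C9 are plain methylene groups, C8 attached to O6 and C9 attached to C1. The products are `[CH2:8]=[CH2:9]`, built from C8 and C9, and `[O:6]=[CH:1]CO`, which keeps C1, O6 and the hydroxymethyl group.

The bookkeeping of the bonds is short. C1-C9 breaks and C8-O6 breaks. C9-C8 rises to a double bond, and C1-O6 rises to a double bond. The two breaking bonds lie opposite each other in the ring, so the ring falls into two pieces of two ring atoms each. The reacting atoms form a ring of four atoms at the transition state.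

What would one say from the structures alone? The forecaster reasoned that an even, simultaneous cleavage of both bonds in such a small ring should be electronically unfavourable for a thermal process. It therefore expected one bond to be essentially gone while the other still kept the chain together, so that the path would run in two stages. The forecaster argued that radical or cationic character growing at C1 would be stabilised by the lone pairs of O6 and by the hydroxymethyl group. Cleavage of C8-O6 as the opening move would, in the forecaster's view, leave spin or charge on oxygen and on an unstabilised primary carbon. So C1-C9 was expected to change before C8-O6. The forecaster thought that the transition state should then be central. For the barrier, the forecaster reasoned that relief from ring opening should help, but that cleaving a carbon-carbon bond with only weak delocalisation available should keep the cost up.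

Now the computed path. Conventions to remember when rereading: unless something else is named, an energy here is an electronic energy at B3LYP-D3(BJ)/def2-SVP in the gas phase, and a barrier is counted from the minimum at the reactant end of the path. Also, the bond orders are of Wiberg's kind, in the IAO basis.

Look at the two ring bonds near the reactant end of the path: 5% into the stretch of the path in which the bonds change, the electronic energy at B3LYP-D3(BJ)/def2-SVP in the gas phase stands at 21.1 kcal/mol above the minimum at the reactant end of the path; C1-C9 is 1.61 Å long (bond order 0.96), C8-O6 is 1.73 Å long (0.86).

Where is the top? In the calculation, the transition state comes at 54% of the stretch of the path in which the bonds change. The climb to it comes out as a 63.7 kcal/mol barrier in electronic energy above the minimum at the reactant end of the path at B3LYP-D3(BJ)/def2-SVP in the gas phase. A single point on the same geometry gives a 64.6 kcal/mol barrier in electronic energy above the minimum at the reactant end of the path at ωB97M-V/def2-TZVP//B3LYP-D3(BJ)/def2-SVP in the gas phase. On the height, the blind forecast of 62.0 kcal/mol for the barrier in electronic energy above the minimum at the reactant end of the path at B3LYP-D3(BJ)/def2-SVP in the gas phase was 1.7 kcal/mol too low, which counts as a hit. The blind forecast that the transition state would be central does not hold: judged by how far the bond changes have come, the transition state is late.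

Next question: how do the two cleavages sit relative to each other along the path? The markers to note are that C1-C9 is half changed at 53% of the stretch of the path in which the bonds change, and that C8-O6 is half changed at 47% of that stretch. Concerning the sequence, the blind forecast that C1-C9 would change before C8-O6 along the path has the numbers leaning against it: they put C8-O6 ahead, though not by enough on every measure for a firm call. As to the number of phases, the forecast that the path would run in two stages does not hold: along the path the bonds change in one stage.

Finally, check what is left of the ring near the product end, where the two fragments are separating: 95% into the stretch of the path in which the bonds change, the electronic energy at B3LYP-D3(BJ)/def2-SVP in the gas phase stands at 37.0 kcal/mol above the minimum at the reactant end of the path; C1-C9 is 2.25 Å long (bond order 0.08), C8-O6 is 2.31 Å long (0.04).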